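How high is the barrier that separates the two partners drawn here from the two ions on the right? The step as drawn is `c12c(OC)c(OC)c(OC)cc2C[C@]2([C@]31C(OC)=C(C(C=C3[C@@H]([C@@H]2C)OC(C[N:8]1CCCC1)=O)=O)OC)C.[CH2:1](C=C)[Br:7]>>COC1C(=O)C=C2[C@@H]([C@@H]([C@@]3([C@@]2(C=1OC)c1c(c(c(OC)cc1C3)OC)OC)C)C)OC(=O)C[N+:8]1([CH2:1]C=C)CCCC1.[Br-:7]`. The drawing shows a halide displacement at carbon by a tertiary amine.

In the substrate, N8 is the nitrogen of a saturated five-membered ring, and its third carbon neighbour is a methylene group attached to the ester carbonyl. In the allyl bromide, C1 is a methylene carbon that carries Br7 and a vinyl group. The remainder of the substrate, with its methoxy groups and fused rings, holds none of the changing bonds. Two bonds change: N8-C1 forms, and C1-Br7 breaks. In the product, N8 bears four carbon neighbours and a formal positive charge, and Br7 stands apart as bromide.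

What is in hand for this step are three pictures: the reactant side, the saddle point and the product side. How long are the two bonds in the saddle point, and what do they measure on either side of it? For the allyl bromide, the computation gives C1-Br7 measuring 1.96 Å at the reactant end. The saddle point shows lengths of 1.98 Å for N8-C1 and 2.57 Å for C1-Br7 at the saddle. Beside these stands an N8-C1 distance of 1.52 Å at the product end. Do N8, C1 and Br7 lie on one line at the saddle point? The computed structure has N8-C1-Br7 at 166° at the transition state.

Two further quantities now come in: charges and Wiberg bond orders stem from GFN2-xTB. How much of each bond is present at the saddle point? The computed structure has N8-C1 with a bond order of 0.36 at the transition state and C1-Br7 with a bond order of 0.44. Which partner gives electrons, and which receives them? The substrate has given up charge at the transition state, and the allyl bromide has taken up charge at the saddle point.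

That leaves the opening question. The origin of the energies and coordinates is the neural network potential OrbMol v2. For what comes next, counting starts at the two partners' complex, with gas-phase electronic energy, except where stated. The computation returns a 24.7 kcal/mol barrier. The path started from one initial conformer. The potential stands in for ωB97M-V in def2-TZVPD.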